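What is attached to the carbons that react? The reaction as drawn is `C[C:10]1=[CH:11][CH2:8][CH2:12][CH:4]=[C:13]1c1cccnc1.[CH:9]#[CH:1]>>C[c:10]1[cH:11][cH:8][cH:12][cH:4][c:13]1-c1cccnc1.[CH2:9]=[CH2:1]`.

The cyclohexadiene is a six-membered carbon ring with two double bonds, C10-C11 and C4-C13, linked by the single bond C13-C10. The reacting ring atoms are the two methylene carbons C8 and C12, bonded to each other. C8 bears two hydrogens, H8 among them, and its other ring neighbour is C11. C12 bears two hydrogens, H12 among them, and its other ring neighbour is C4. C11 and C4 each carry one hydrogen. A methyl group stands on C10, which is bonded to C11. A pyridine ring stands on C13, which is bonded to C4. The alkyne is ethyne: C9 and C1 are joined by a triple bond and carry one hydrogen each.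

As drawn, from left to right, this step is a transfer of two hydrogens from a cyclohexadiene to an alkyne, drawn as one step.

Which bonds break, and which form? H8-C8 and C12-H12 break. H8-C9 and H12-C1 form. C9-C1 drops to a double bond.

What changes among the ring bonds? C8-C12 gains double-bond character, and so do C8-C11, C12-C4 and C13-C10. C10-C11 and C4-C13 lose part of their double-bond character.

What is new in the products? The carbon ring is now a benzene ring, in which C8 and C12 each bear one hydrogen. Ethene is the other product, and C9 and C1 each bear two hydrogens in it.

The class here is one where two molecules meet at the saddle point; the barriers stand above the separated molecules, and B3LYP-D3(BJ)/def2-SVP supplied energies, geometries and harmonic frequencies, for ideal gases at 298.15 K, 1 atm each. To reach a free energy of activation the electronic barrier is corrected for zero-point energy, for thermal enthalpy and, through minus the temperature times its change, for entropy. On this step a correction of +7.0 kcal/mol links the electronic barrier, 23.5 kcal/mol, to the barrier in free energy, 30.5 kcal/mol. The entropy term alone comes to +10.6 kcal/mol: at the saddle point two molecules move as one unit, and free motion has turned into vibration. Four in five corrections among 46 counted steps of this class fall between +7.1 kcal/mol and +9.1 kcal/mol; the median is +7.6 kcal/mol; the step told here lies under that range. For a further step of the class: its electronic barrier plus 7.6 kcal/mol, margin 1.5 kcal/mol: enough in at least four of five counted steps. For this step the sum is 31.1 kcal/mol, the computed barrier 30.5 kcal/mol: a gap of 0.6 kcal/mol, inside the margin; the margin is the longer of that range's two sides from the median, so a step beyond the end nearer the median can still lie inside it. With the geometries unchanged, a better level, ωB97M-V/def2-TZVP, gives this step an electronic barrier of 34.3 kcal/mol.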